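`COC(OC)[C:1](=[O:6])[CH:4]=[C:9]=[O:5].C[C:2]#[CH:7]`

Let us put the two molecules on the board and read them. On the ketene partner, C1 carries the dimethoxymethyl group and the carbonyl oxygen O6, C4 next to it has one hydrogen, and C9 is the central ketene carbon with O5 on it. On the alkyne, C2 carries the methyl group and C7 a hydrogen. Here is the reaction as drawn: `COC(OC)[C:1](=[O:6])[CH:4]=[C:9]=[O:5].C[C:2]#[CH:7]>>COC(OC)[c:1]1[o:6][cH:7][c:2](C)[c:9](=[O:5])[cH:4]1`.

As drawn, from left to right, this step is a [4+2] cycloaddition of an alpha-oxoketene with an alkyne to a 4H-pyran-4-one.

Two bonds form, O6-C7 and C9-C2. The product as drawn holds a six-membered ring with one oxygen in it, and O5 stands outside that ring as the ketone oxygen on C9.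

What did the structures suggest before any calculation? The forecaster reasoned that C9 would be strongly electron-poor and the natural site of attack by the triple bond. It reasoned that the methyl group would push electron density into the triple bond and make C2 the better end to reach C9, though the choice of C2 is probably mistaken, as such donation usually makes the terminal carbon, C7, the more nucleophilic end. O6 was thought to be a far weaker partner for carbon, one that would mainly complete the ring. The forecaster expected C9-C2 to change before O6-C7. The forecaster concluded that the path would run in two stages through a single transition state. It expected that transition state to be central. The forecaster argued that propyne would be a poor partner and that the ketene would be an exceptionally reactive one. The barrier was thought to come from a balance of the two.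

Now we turn to the calculation. Barriers are counted from the complex of the two partners; unless something else is named they are given in electronic energy, in the gas phase, at B3LYP-D3(BJ)/def2-SVP. Bond orders are Wiberg bond orders in the IAO basis.

Where does the transition state lie? The transition state lies at 33% of the stretch of the path in which the bonds change. We look at O6-C7 and C9-C2 at the saddle point: at 33% of the stretch of the path in which the bonds change the electronic energy at B3LYP-D3(BJ)/def2-SVP in the gas phase is 21.9 kcal/mol above the complex of the two partners, with O6-C7 at 2.17 Å (bond order 0.21), C9-C2 at 2.12 Å (0.32).

How high is that saddle point? The calculation puts it at a 28.2 kcal/mol barrier in electronic energy above the complex of the two partners at ωB97M-V/def2-TZVP//B3LYP-D3(BJ)/def2-SVP in the gas phase. Beside it stands a 21.9 kcal/mol barrier in electronic energy above the complex of the two partners at B3LYP-D3(BJ)/def2-SVP in the gas phase. The blind forecast of 23.0 kcal/mol for the barrier in electronic energy above the complex of the two partners at B3LYP-D3(BJ)/def2-SVP in the gas phase was 1.1 kcal/mol too high, which counts as a hit.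

Its position deserves a word: the blind forecast that the transition state would be central does not hold: the two forming bonds have made 25% of their change in bond order at the transition state, on average: by that measure (under 40% early, over 60% late) it is early; where it lies on the way, in per cent of the stretch, is another measure.

Do O6-C7 and C9-C2 change in sequence? The blind forecast that C9-C2 would change before O6-C7 along the path has the numbers leaning for it: they put C9-C2 ahead, though not by enough on every measure for a firm call. Bond by bond, C9-C2 is half changed at 47% of the stretch of the path in which the bonds change, and O6-C7 is half changed at 57% of that stretch.

As for the overall shape of the path, the blind forecast that the path would run in two stages does not hold: the path runs in one stage.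

Down the path we stay with O6-C7 and C9-C2: at 99% of the stretch of the path in which the bonds change the electronic energy at B3LYP-D3(BJ)/def2-SVP in the gas phase is 36.3 kcal/mol below the complex of the two partners, with O6-C7 at 1.46 Å (bond order 1.00), C9-C2 at 1.51 Å (1.00).

At 99% of that stretch the path is not yet at its end: the energy there lies 20.3 kcal/mol above the minimum at the product end of the path. The step closes with a -56.6 kcal/mol reaction energy in electronic energy between the minima at the two ends of the path at B3LYP-D3(BJ)/def2-SVP in the gas phase.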